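Look at the two molecules as drawn before you think of any energy. The diene `c1csc(/[CH:7]=[CH:6]/[CH:5]=[CH2:4])c1` carries a thiophene ring on C7, while its other end, C4, is a plain methylene end. The partner `O=C[CH:9]=[CH2:3]` has an aldehyde group on C9, and C3 is again a methylene end. What has to happen to reach `O=C[C@@H:9]1[C@@H:7](c2cccs2)[CH:6]=[CH:5][CH2:4][CH2:3]1`? C4-C3 forms and C7-C9 forms, so a six-membered carbocycle closes, with the thiophene ring and the aldehyde group on neighbouring ring carbons. C4-C5, C6-C7 and C3-C9 each drop to a single bond, and C5-C6 rises to a double bond. At the saddle point the reacting atoms form a ring of six atoms, the approach is exo, and the diene is s-cis.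

The saddle point and the minima on both sides were optimised at B3LYP-D3(BJ)/def2-SVP; every other level is a single point on those geometries. Now you can ask the real questions. How high is the barrier? And how far does that number depend on the level named beside it? One convention comes before any answer: energies are given in electronic energy at B3LYP-D3(BJ)/def2-SVP in the gas phase, unless something else is named, and a barrier is counted from the separated molecules.

Take the shifts, always starting from the geometry's own level. Keep the same functional name and you find that in electronic energy in the gas phase, the change from B3LYP-D3(BJ)/def2-SVP to B3LYP/6-31G(d)//B3LYP-D3(BJ)/def2-SVP raises the barrier, counted from the separated molecules, by 9.1 kcal/mol (this shift includes the effect of dropping the dispersion correction). Next in the calculation, in electronic energy in the gas phase, the change from B3LYP-D3(BJ)/def2-SVP to PBE0-D3(BJ)/def2-SVP//B3LYP-D3(BJ)/def2-SVP lowers the barrier, counted from the separated molecules, by 1.7 kcal/mol. What of the two levels that share the other basis set? For one of them, in electronic energy in the gas phase, the change from B3LYP-D3(BJ)/def2-SVP to M06-2X/6-311+G(d,p)//B3LYP-D3(BJ)/def2-SVP raises the barrier, counted from the separated molecules, by 5.0 kcal/mol. For its companion, in electronic energy in the gas phase, the change from B3LYP-D3(BJ)/def2-SVP to ωB97X-D/6-311+G(d,p)//B3LYP-D3(BJ)/def2-SVP raises the barrier, counted from the separated molecules, by 6.1 kcal/mol.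

With the shifts in hand, here are the barriers themselves. The starting point is a barrier in electronic energy above the separated molecules at B3LYP-D3(BJ)/def2-SVP in the gas phase that comes to 7.9 kcal/mol. The single point that comes next yields a barrier in electronic energy above the separated molecules at B3LYP/6-31G(d)//B3LYP-D3(BJ)/def2-SVP in the gas phase that comes to 17.0 kcal/mol. Then you meet a barrier in electronic energy above the separated molecules at PBE0-D3(BJ)/def2-SVP//B3LYP-D3(BJ)/def2-SVP in the gas phase that comes to 6.2 kcal/mol. After it stands a barrier in electronic energy above the separated molecules at M06-2X/6-311+G(d,p)//B3LYP-D3(BJ)/def2-SVP in the gas phase that comes to 12.9 kcal/mol. The series closes with a barrier in electronic energy above the separated molecules at ωB97X-D/6-311+G(d,p)//B3LYP-D3(BJ)/def2-SVP in the gas phase that comes to 14.1 kcal/mol.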